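`C[C:6]#[N+:3][O-:9].C[C:5](C)=[CH:8]C=O`

Student: How far does the barrier of this cycloaddition depend on the level at which it is evaluated?

Tutor: Let us begin with the ring in which the bonds change. At the saddle point the reacting atoms C6, N3, O9, C8 and C5 form a ring of five atoms, with the aldehyde's carbonyl group s-cis to the reacting double bond C5-C8. Three of them come from `C[C:6]#[N+:3][O-:9]`, where C6 bears a methyl group and O9 carries the formal negative charge. The other two come from `C[C:5](C)=[CH:8]C=O`, where C5 bears two methyl groups and C8 bears the aldehyde group. Two bonds form: C6-C5 is a new bond, and O9-C8 is a new bond. Within the first molecule, the triple bond C6-N3 drops to a double bond. Within the second, C5-C8 drops to a single bond. The result is `C[C:6]1=[N:3][O:9][C@@H:8](C=O)[C:5]1(C)C`.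

The saddle point and the minima on both sides were optimised at B3LYP-D3(BJ)/def2-SVP, and every other level is a single point on those geometries. To talk about energies we need a convention: what follows is electronic energy at B3LYP-D3(BJ)/def2-SVP in the gas phase wherever nothing else is named, with each barrier counted from the separated molecules.

What does each change of level do to the barrier? How high is the barrier at each level? We take the shifts before the barriers, keeping one functional and changing the basis set, then moving on to the next functional.

Staying with the starting functional, going from B3LYP-D3(BJ)/def2-SVP to B3LYP-D3(BJ)/6-31G(d)//B3LYP-D3(BJ)/def2-SVP, in electronic energy in the gas phase, lowers the barrier, counted from the separated molecules, by 1.4 kcal/mol. With the triple-zeta basis set, going from B3LYP-D3(BJ)/def2-SVP to B3LYP-D3(BJ)/def2-TZVP//B3LYP-D3(BJ)/def2-SVP, in electronic energy in the gas phase, raises the barrier, counted from the separated molecules, by 2.8 kcal/mol. Turning to the second functional, going from B3LYP-D3(BJ)/def2-SVP to PBE0-D3(BJ)/def2-TZVP//B3LYP-D3(BJ)/def2-SVP, in electronic energy in the gas phase, raises the barrier, counted from the separated molecules, by 2.5 kcal/mol. For the third functional there are two entries. In the one, going from B3LYP-D3(BJ)/def2-SVP to ωB97X-D/def2-SVP//B3LYP-D3(BJ)/def2-SVP, in electronic energy in the gas phase, raises the barrier, counted from the separated molecules, by 3.9 kcal/mol. In the other, going from B3LYP-D3(BJ)/def2-SVP to ωB97X-D/def2-TZVP//B3LYP-D3(BJ)/def2-SVP, in electronic energy in the gas phase, raises the barrier, counted from the separated molecules, by 6.8 kcal/mol.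

Now the barriers themselves, in the same order of levels: on the geometries optimised at B3LYP-D3(BJ)/def2-SVP, the saddle point's and those of the minima on both sides, the barrier in electronic energy above the separated molecules in the gas phase comes to 11.1 kcal/mol at B3LYP-D3(BJ)/def2-SVP, 9.7 kcal/mol at B3LYP-D3(BJ)/6-31G(d), 14.0 kcal/mol at B3LYP-D3(BJ)/def2-TZVP, 13.6 kcal/mol at PBE0-D3(BJ)/def2-TZVP, 15.1 kcal/mol at ωB97X-D/def2-SVP and 18.0 kcal/mol at ωB97X-D/def2-TZVP.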